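Note to self, start with the groups on the reacting atoms as drawn: `C[N:4](C)[CH:7](C)[CH3:1]>>C[N+:4](C)=[C-:7]C.[CH4:1]`. The steps classed with this one are steps that start from one molecule, taken from two public data sets and computed anew; they share one pattern of bonds with it: a carbon-hydrogen bond forms, a carbon-carbon bond breaks, a carbon-hydrogen bond breaks and a carbon-nitrogen single bond becomes a double bond. For the class it counts which bonds change and which of them share an atom, nothing else in the molecule; no member has more than 10 non-hydrogen atoms.

The reactant `C[CH:7]([CH3:1])[N:4](C)C` is a tertiary amine with three carbons on N4: two methyl groups and C7, the middle carbon of an isopropyl group. C7 holds four substituents: N4, the hydrogen H7, the methyl carbon C1 and a second methyl group that carries no label. C1 has three hydrogens of its own and is joined to the rest of the molecule through C7 alone. The reactant has no ring, no multiple bond and no formal charge.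

C7-H7 breaks, C7-C1 breaks and C1-H7 forms: H7 ends up on C1, which comes away as methane, `[CH4:1]`. At the saddle point C7, H7 and C1 make a ring of three atoms, and N4 lies outside it.

The other product is `C[C-:7]=[N+:4](C)C`. C7-N4 rises to a double bond, N4 now carries a formal positive charge and C7 a formal negative charge. C7 has lost its hydrogen and bears just the double bond to N4 and the unlabelled methyl group.

Counted from the minimum at the reactant end of the path: electronic energies, gas phase, geometries from B3LYP-D3(BJ)/def2-SVP throughout. This step's barrier is 79.7 kcal/mol at M06-2X/def2-TZVP and 79.4 kcal/mol at ωB97M-V/def2-TZVP: it moves by -0.3 kcal/mol. Eight of ten of the 94 steps of its class computed alike show a move between -1.1 kcal/mol and +1.1 kcal/mol, with a median of -0.3 kcal/mol: this step lies inside that span. The class's median move is small, -0.3 kcal/mol, so it is the allowance that counts; for a next step computed alike expect the barrier at ωB97M-V/def2-TZVP within 1.4 kcal/mol of its barrier at M06-2X/def2-TZVP plus the class's median: the sum lay that near in eight of ten or more of the steps counted. With nothing added this step's barriers at M06-2X/def2-TZVP and at ωB97M-V/def2-TZVP lie 0.3 kcal/mol apart; adding the median gives 79.4 kcal/mol and leaves 0.0 kcal/mol: within the allowance. The 94 steps counted include this step.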